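`CCO[C@H:2](C)[CH2:6][O:5][CH:4]=[O:3]`

An ethoxy group, a methyl group and the hydrogen H2 sit on C2, and a formate ester group sits on its neighbour C6. The reaction as drawn is `CCO[C@H:2](C)[CH2:6][O:5][CH:4]=[O:3]>>CCO[C:2](C)=[CH2:6].[O:5]=[CH:4][OH:3]`.

The step drawn here, read from left to right, is an ester pyrolysis (syn elimination of an acid from a carboxylic or carbonic ester).

What does the reactant hold at its reacting atoms? It is one open-chain molecule with no ring as drawn. C2 is a stereocentre with four different groups: the ethoxy oxygen, the methyl carbon, H2 and C6. C6 is a methylene carbon, bonded to C2 and to O5. O5 is the single-bonded oxygen of the formate and links C6 to C4. C4 bears one hydrogen of its own, a single bond to O5 and a double bond to O3.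

Where does the hydrogen go? H2 stands on C2 in the reactant and on O3 in the drawn acid. The bond H2-C2 breaks, and the bond H2-O3 forms.

What separates the two products? The bond C6-O5 breaks. It is the one link between the carbon chain and the formate part.

Which atoms make up the reacting ring? In the calculation, H2, C2, C6, O5, C4 and O3 form a ring of six atoms at the saddle point. The ethyl group and the methyl group are drawn unchanged on both sides.

What is new in the products? In the first product, C2-C6 rises to a double bond. C2 now bears the ethoxy and methyl groups and is no stereocentre, and C6 is a terminal methylene. In the second product, formic acid, O5-C4 rises to a double bond, C4-O3 drops to a single bond, and O3 bears the former H2.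

Counted from the reactant at its lowest located minimum; in this class one molecule passes through the saddle point; all at B3LYP-D3(BJ)/def2-SVP, geometries and harmonic frequencies too, as an ideal gas at 298.15 K and 1 atm.

Added here are the changes in zero-point energy and thermal enthalpy and the entropy term, which is minus the temperature times the change in entropy.

54.3 kcal/mol in electronic energy, 49.7 kcal/mol in free energy: a correction of -4.6 kcal/mol.

Four in five of 208 counted reactions of the class show a correction from -5.8 kcal/mol to -3.8 kcal/mol, median -4.8 kcal/mol; here it lies inside that range.

For a further reaction of the class: its electronic barrier less 4.8 kcal/mol, margin 1.0 kcal/mol: enough in at least four of five counted reactions.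

For this reaction the median correction gives 49.5 kcal/mol, the computed barrier 49.7 kcal/mol: a gap of 0.2 kcal/mol, inside the margin.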